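`COC(=O)C[C:6]#[N+:7][S-:1].c1cc([C:9]#[CH:8])co1>>COC(=O)C[c:6]1[n:7][s:1][c:9](-c2ccoc2)[cH:8]1`

`COC(=O)C[C:6]#[N+:7][S-:1].c1ccc([C:9]#[CH:8])nc1>>COC(=O)C[c:6]1[n:7][s:1][c:9](-c2ccccn2)[cH:8]1`

The two reactions drawn here belong to one class: read from left to right, each is a 1,3-dipolar cycloaddition of a nitrile sulfide to an alkyne.

The single change between the two structures is the ring on C9: the 3-furyl member has a furan ring there, the 2-pyridyl member a pyridine ring. Note for later: C9 is itself a reacting atom, one of the two alkyne carbons, and it gains a bond, so the changed group sits directly on the reacting site. In the furan ring, one ring carbon lies between the oxygen and the carbon bonded to C9. In the pyridine ring, the nitrogen is bonded directly to the carbon bonded to C9.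

Everything else is common to both members. The nitrile sulfide is a methyl ester whose methylene carbon carries C6. C6 is triple-bonded to N7, and N7 is bonded to S1, with a formal plus charge on N7 and a formal minus charge on S1. The alkyne is terminal: C8 bears the hydrogen and is triple-bonded to C9.

Two bonds form, C6-C8 and S1-C9, and no bond breaks as drawn. C6-N7 and C8-C9, both triple in the reactants, end up as bonds of the new ring. Each product is an isothiazole, a five-membered ring of S1, N7, C6, C8 and C9, with the ester-bearing methylene on C6, hydrogen on C8, and the furan or pyridine ring on C9.

The kind of energy and the level stay the same throughout: electronic energy, at B3LYP-D3(BJ)/def2-SVP; the two barriers have one kind of zero: the separated molecules; a gap is called only where it is larger than 1.0 kcal/mol; both media are asked on one set of geometries, optimised in the gas phase.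

In the gas phase the calculation gives 5.2 kcal/mol for the 3-furyl member and 3.2 kcal/mol for the 2-pyridyl member; the 2-pyridyl member's is the lower by 2.0 kcal/mol.

In a conductor-like polarizable continuum model of toluene, the 3-furyl member has a barrier of 7.3 kcal/mol and the 2-pyridyl member one of 5.7 kcal/mol; the gap is 1.6 kcal/mol, and the lower barrier is the 2-pyridyl member's.

The 3-furyl member's barrier moves by +2.1 kcal/mol from the gas phase to the conductor-like model of toluene, the 2-pyridyl member's by +2.5 kcal/mol; taken as the 2-pyridyl member's barrier less the 3-furyl member's, the gap is -2.0 kcal/mol in the gas phase and -1.6 kcal/mol in the conductor-like model of toluene, a move of 0.4 kcal/mol.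

For the 312 pairs counted in this class, which 247 reactions make up, the sizes of the moves have these medians: 1.2 kcal/mol for a barrier, 0.1 kcal/mol for a gap; for eight of ten gaps the move is 0.3 kcal/mol or less; counted over the 99 pairs whose gap is called in the gas phase: the same order in the conductor-like model of toluene in 91, the other order in none, too close to call in 8; this pair is one of those counted.

Should a further pair of this class come up, the gap in the gas phase stands for the gap in the conductor-like model of toluene, give or take 0.3 kcal/mol in eight cases of ten; the barriers themselves move at least twice as far: 1.2 kcal/mol in the median against 0.1 kcal/mol; the 0.3 kcal/mol comes from the spread of the gaps' moves and holds nothing of the error of the continuum model.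

Worked on this pair: a move of 0.4 kcal/mol, beyond the 0.3 kcal/mol that eight of ten keep; and the order stands: the lower barrier is the 2-pyridyl member's in the gas phase and in the conductor-like model of toluene.

How often such an estimate holds was counted on some computed cases of the class; for further cases it may hold less often.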